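Look first at what the forecaster could see, and what it could not. It had the structures, the bonds that change, the level, the medium and the question put to it, and it had no number from the calculation. You start from the same place. Here is the step as drawn: `CO[C:3]([C@@H:9](C)[CH2:2][CH:7]=[CH2:1])=[CH2:8]>>CO/[C:3](=[CH:9]/C)[CH2:8][CH2:1][CH:7]=[CH2:2]`. The step drawn here, read from left to right, is a Cope rearrangement.

What can you read off the drawing? C3 carries the methoxy group and a double bond to the methylene carbon C8. Its other neighbour is C9, which bears a methyl group and is joined to C2. From C2 the chain runs to C7, and C7 is double-bonded to the terminal carbon C1. Which bonds change? C1-C8 forms and C2-C9 breaks. C7-C2 and C9-C3 each rise to a double bond, and C1-C7 and C3-C8 each drop to a single bond. In the product, C3 keeps its methoxy group and is double-bonded to C9, which keeps its methyl group.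

What would you make of this with no computer at hand? The forecaster reasoned that the oxygen on C3 should steady the partial bonding at the two ends and tighten the transition state. It expected this to pull C1-C8 in somewhat. The methyl group on C9 should steady the allylic character developing there and let the breaking bond go a little looser. The forecaster concluded that C2-C9 would be a little the longer of the two partial bonds. The forecaster judged that the more substituted alkene of the product should make the step release energy. It reasoned that this release and both substituents should each take something off the barrier of the unsubstituted parent rearrangement. The forecaster concluded that both partial bonds should stand roughly midway, and that the transition state should be central.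

Now to the calculation. It locates a saddle point with a single imaginary frequency of 532i cm-1, and the path runs in one stage. The six reacting atoms, C1, C7, C2, C9, C3 and C8, form a ring in the chair shape.

Where does the bond that breaks stand? The path opens with C2-C9 at 1.55 Å at the reactant end of the path and reaches C2-C9 at 2.09 Å at the transition state. The forecast of 2.10 Å for C2-C9 came out 0.01 Å too long, which counts as a hit. And the bond that forms? The finished bond is C1-C8 at 1.55 Å at the product end of the path, and the saddle point has C1-C8 at 2.04 Å at the transition state. The forecast of 2.00 Å for C1-C8 came out 0.04 Å too short, which counts as a hit. Set side by side, C1-C8 at the transition state, 2.04 Å, is shorter than C2-C9, 2.09 Å.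

How far has each bond come? Here you need one convention: by bond order is meant the Wiberg bond order in the IAO basis, by charge the IAO charge, at B3LYP-D3(BJ)/def2-SVP. The saddle point carries C1-C8 with a bond order of 0.51 at the transition state and C2-C9 with a bond order of 0.46. C1-C8 stands at 52% of its change in bond order, and C2-C9 stands at 53% of its change in bond order. On average the two forming and breaking bonds stand at 52% of their change in bond order. The blind forecast that the transition state would be central holds: the transition state is central. As for the two bonds against each other, at the transition state, C2-C9 and C1-C8 are about equally far along. The imaginary mode gives a further view of them. Of the stretching of the two forming and breaking bonds in the imaginary mode, C1-C8 makes up 57%.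

What of the rest of the ring? On the stretch through C7 you find C1-C7 with a bond order of 1.41 at the transition state and C7-C2 with a bond order of 1.45. On the stretch through C3 you find C3-C8 with a bond order of 1.35 and C9-C3 with a bond order of 1.36.

Now the two ends of the new bond. The path opens with a charge of -0.29 e on C1 at the reactant end of the path and reaches a charge of -0.25 e on C1 at the transition state. The partner atom goes from a charge of -0.41 e on C8 at the reactant end of the path to a charge of -0.32 e on C8 at the transition state.

That leaves the energies, and they need a convention too: unless something else is named, an energy here is an electronic energy at ωB97X-D/def2-SVP on geometries from B3LYP-D3(BJ)/def2-SVP in the gas phase and a barrier is counted from the reactant at its lowest located minimum. For the step as a whole, the calculation has a 0.9 kcal/mol reaction energy in electronic energy between the reactant and the product, each at its lowest located minimum at ωB97X-D/def2-SVP//B3LYP-D3(BJ)/def2-SVP in the gas phase. How high is the climb to the saddle point? It comes out as a barrier of 41.9 kcal/mol in electronic energy above the reactant at its lowest located minimum at ωB97X-D/def2-SVP//B3LYP-D3(BJ)/def2-SVP in the gas phase. The blind forecast of 30.0 kcal/mol for the barrier in electronic energy above the reactant at its lowest located minimum at ωB97X-D/def2-SVP//B3LYP-D3(BJ)/def2-SVP in the gas phase came out 11.9 kcal/mol too low.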